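In `Fc1ccccc1[C:2]#[N+:8][S-:7].OC[C:6]#[CH:3]>>OC[c:6]1[s:7][n:8][c:2](-c2ccccc2F)[cH:3]1`, two new bonds have to be made, C2-C3 and S7-C6, and the drawing marks none to break. C2-N8 and C3-C6 are drawn triple on the left and stand inside the ring of the product on the right.

The step drawn here, read from left to right, is a 1,3-dipolar cycloaddition of a nitrile sulfide to an alkyne.

A sceptic asks at once what "the barrier" of this saddle point is. Is it one number? Which kind of energy does it belong to, which level, which medium, and how far does it move when each of these is changed?

A convention has to be fixed before any energy is quoted: unless something else is named, an energy here is an electronic energy at ωB97M-V/def2-TZVP on geometries from B3LYP-D3(BJ)/def2-SVP in the gas phase, and a barrier is counted from the separated molecules. The calculation assigns the saddle point a barrier of 9.3 kcal/mol in electronic energy above the separated molecules at ωB97M-V/def2-TZVP//B3LYP-D3(BJ)/def2-SVP in the gas phase.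

What happens to that count once the vibrations enter? With zero-point energy included, the saddle point shows a barrier of 9.9 kcal/mol in electronic energy with zero-point energy above the separated molecules at ωB97M-V/def2-TZVP//B3LYP-D3(BJ)/def2-SVP in the gas phase. And enthalpy? Here the calculation arrives at a barrier of 9.6 kcal/mol in enthalpy above the separated molecules at ωB97M-V/def2-TZVP//B3LYP-D3(BJ)/def2-SVP in the gas phase. Free energy is the next thing to ask for, and its harmonic form brings a barrier of 21.8 kcal/mol in free energy (harmonic, 1 atm) above the separated molecules at ωB97M-V/def2-TZVP//B3LYP-D3(BJ)/def2-SVP in the gas phase.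

How are the soft vibrations to be handled? In the treatment of low modes after Grimme, each vibration's entropy lies between that of a harmonic oscillator and that of a free rotor, the softer vibration standing closer to the rotor, while zero-point energy and enthalpy stay harmonic. That treatment yields a barrier of 22.7 kcal/mol in free energy (low modes after Grimme, 1 atm) above the separated molecules at ωB97M-V/def2-TZVP//B3LYP-D3(BJ)/def2-SVP in the gas phase.

The standard state is still open. Once it is changed, the harmonic treatment comes to a barrier of 19.9 kcal/mol in free energy (harmonic, 1 M) above the separated molecules at ωB97M-V/def2-TZVP//B3LYP-D3(BJ)/def2-SVP in the gas phase. The treatment of low modes then comes to a barrier of 20.8 kcal/mol in free energy (low modes after Grimme, 1 M) above the separated molecules at ωB97M-V/def2-TZVP//B3LYP-D3(BJ)/def2-SVP in the gas phase.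

What if the structures stay and the method changes? Keeping the structures of the saddle point and of the minima on both sides as B3LYP-D3(BJ)/def2-SVP gave them, the barrier in electronic energy above the separated molecules in the gas phase is 5.6 kcal/mol at B3LYP-D3(BJ)/def2-SVP, 12.3 kcal/mol at B3LYP/6-31G(d), 5.3 kcal/mol at B3LYP-D3(BJ)/6-31G(d), 9.2 kcal/mol at M06-2X/6-31G(d) and 9.3 kcal/mol at ωB97M-V/def2-TZVP.

How far does each method stand from the one that made the geometries? Set against B3LYP-D3(BJ)/def2-SVP, B3LYP/6-31G(d)//B3LYP-D3(BJ)/def2-SVP raises the barrier, counted from the separated molecules, by 6.7 kcal/mol, both in electronic energy in the gas phase. Next, set against B3LYP-D3(BJ)/def2-SVP, B3LYP-D3(BJ)/6-31G(d)//B3LYP-D3(BJ)/def2-SVP moves the barrier, counted from the separated molecules, by 0.3 kcal/mol, which counts as about the same, both in electronic energy in the gas phase. Then, set against B3LYP-D3(BJ)/def2-SVP, M06-2X/6-31G(d)//B3LYP-D3(BJ)/def2-SVP raises the barrier, counted from the separated molecules, by 3.6 kcal/mol, both in electronic energy in the gas phase.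

The medium is the last thing to test. Going from the gas phase to a conductor-like polarizable continuum model of acetonitrile at B3LYP-D3(BJ)/def2-SVP, in electronic energy, raises the barrier, counted from the separated molecules, by 2.2 kcal/mol; going from the gas phase to the SMD (solvation model based on density) continuum model of acetonitrile at B3LYP-D3(BJ)/def2-SVP, in electronic energy, raises the barrier, counted from the separated molecules, by 2.3 kcal/mol. A second solvent is also tried. Going from the gas phase to a conductor-like polarizable continuum model of toluene at B3LYP-D3(BJ)/def2-SVP, in electronic energy, raises the barrier, counted from the separated molecules, by 1.2 kcal/mol; going from the gas phase to the SMD (solvation model based on density) continuum model of toluene at B3LYP-D3(BJ)/def2-SVP, in electronic energy, raises the barrier, counted from the separated molecules, by 1.9 kcal/mol.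

And where does the step lead? The step shows a reaction energy of -73.4 kcal/mol in electronic energy between the minima at the two ends of the path at B3LYP-D3(BJ)/def2-SVP in the gas phase. It closes with a reaction energy of -81.4 kcal/mol in electronic energy between the minima at the two ends of the path at ωB97M-V/def2-TZVP//B3LYP-D3(BJ)/def2-SVP in the gas phase.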